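The task is to judge the step `C[Se@:7]([CH2:5][C:3](C(F)F)=[CH2:8])=[O:2]>>C[Se:7][O:2][CH2:8][C:3](C(F)F)=[CH2:5]`: how high is its barrier, and what does that number mean? Se7 carries a methyl group and O2, and it is bound to the methylene carbon C5. C3 bears a difluoromethyl group and stands between C5 and the terminal methylene carbon C8. The step drawn here, read from left to right, is a [2,3]-sigmatropic rearrangement of an allylic sulfoxide or selenoxide (the Mislow-Evans type). As drawn, C8-O2 forms and C5-Se7 breaks. C3-C5 rises to a double bond, while C8-C3 and Se7-O2 each drops to a single bond. At the transition state the reacting atoms form a ring of five atoms.

From the structures one would expect an easy step. The forecaster reasoned that the C5-Se7 bond should be long and weak. It reasoned that O2 should be strongly nucleophilic on a highly polarised bond. Large selenium was thought to tolerate the five-membered ring. The forecaster reasoned that the electron-withdrawing difluoromethyl group should make C8 less nucleophilic and raise the barrier a little. For the energy of the whole step, the forecaster reasoned that the product would trade a weak carbon-selenium bond and a polarised selenium-oxygen double bond for a strong carbon-oxygen single bond and a selenium-oxygen single bond. Selenium was thought to be a poor partner for a double bond to oxygen. The forecaster concluded that the step should run clearly downhill.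

What follows is electronic energy at ωB97M-V/def2-TZVP on geometries from B3LYP-D3(BJ)/def2-SVP in the gas phase, with each barrier counted from the reactant at its lowest located minimum, wherever nothing else is named. The calculation places the saddle point at a barrier of 17.5 kcal/mol at ωB97M-V/def2-TZVP//B3LYP-D3(BJ)/def2-SVP in the gas phase, in electronic energy, above the reactant at its lowest located minimum. The blind forecast of 13.0 kcal/mol for the barrier in electronic energy above the reactant at its lowest located minimum at ωB97M-V/def2-TZVP//B3LYP-D3(BJ)/def2-SVP in the gas phase proved 4.5 kcal/mol too low.

Now the kind of energy. With zero-point energy, the step has a barrier of 16.8 kcal/mol at ωB97M-V/def2-TZVP//B3LYP-D3(BJ)/def2-SVP in the gas phase, in electronic energy with zero-point energy, above the reactant at its lowest located minimum. Next stands a barrier of 16.6 kcal/mol at ωB97M-V/def2-TZVP//B3LYP-D3(BJ)/def2-SVP in the gas phase, in enthalpy, above the reactant at its lowest located minimum. The free energy then comes to a barrier of 17.0 kcal/mol at ωB97M-V/def2-TZVP//B3LYP-D3(BJ)/def2-SVP in the gas phase, in free energy (harmonic, 1 atm), above the reactant at its lowest located minimum. With the treatment of the low modes, the step has a barrier of 17.0 kcal/mol at ωB97M-V/def2-TZVP//B3LYP-D3(BJ)/def2-SVP in the gas phase, in free energy (low modes after Grimme, 1 atm), above the reactant at its lowest located minimum. The standard state names the pressure or concentration at which each species is taken when its free energy is counted. Changing it from the pressure to the concentration gives a barrier of 17.0 kcal/mol at ωB97M-V/def2-TZVP//B3LYP-D3(BJ)/def2-SVP in the gas phase, in free energy (harmonic, 1 M), above the reactant at its lowest located minimum. Both changes at once give a barrier of 17.0 kcal/mol at ωB97M-V/def2-TZVP//B3LYP-D3(BJ)/def2-SVP in the gas phase, in free energy (low modes after Grimme, 1 M), above the reactant at its lowest located minimum. Going from electronic energy to free energy (low modes after Grimme, 1 M) at B3LYP-D3(BJ)/def2-SVP in the gas phase moves the barrier, counted from the reactant at its lowest located minimum, by 0.5 kcal/mol: the two values count as about the same.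

Where does the count begin? Every barrier so far starts from the reactant at its lowest located minimum. From the minimum at the reactant end of the path, the climb comes out as a barrier of 16.7 kcal/mol at ωB97M-V/def2-TZVP//B3LYP-D3(BJ)/def2-SVP in the gas phase, in electronic energy, above the minimum at the reactant end of the path.

Last comes where the step leads. The step has a reaction energy of -13.0 kcal/mol at ωB97M-V/def2-TZVP//B3LYP-D3(BJ)/def2-SVP in the gas phase, in electronic energy, between the reactant and the product, each at its lowest located minimum. The blind forecast of -13.0 kcal/mol for the reaction energy in electronic energy between the reactant and the product, each at its lowest located minimum at ωB97M-V/def2-TZVP//B3LYP-D3(BJ)/def2-SVP in the gas phase proved exactly right, which counts as a hit. The path shows a reaction energy of -12.0 kcal/mol at ωB97M-V/def2-TZVP//B3LYP-D3(BJ)/def2-SVP in the gas phase, in electronic energy, between the minima at the two ends of the path. It also shows a reaction energy of -17.0 kcal/mol at B3LYP-D3(BJ)/def2-SVP in the gas phase, in electronic energy, between the minima at the two ends of the path.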